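Bonds to make and break, read off `O=[C:5]=[C:9](F)F.FC(F)(F)[C:8]#[CH:2]>>O=[C:5]1[C:9](F)(F)[C:8](C(F)(F)F)=[CH:2]1`: the new ones are C9-C8 and C5-C2, and no pair of bonded atoms comes apart outright. The step drawn here, read from left to right, is a [2+2] cycloaddition of a ketene with an alkyne to a cyclobutenone. The left side has two molecules. One partner is difluoroketene, with C5 as the carbon double-bonded to oxygen and to C9. The other is a terminal alkyne, its triple bond running between C2 and C8. The right side is one molecule, a four-membered carbocycle with a ring ketone and one ring double bond. Each partner supplies two neighbouring ring atoms: C5 and C9 from the ketene, C2 and C8 from the alkyne. The new C9-C8 bond joins the carbon with the two fluorines to the carbon with the trifluoromethyl group. The new C5-C2 bond joins the carbonyl carbon to the alkyne carbon with the hydrogen. C9-C5 drops to a single bond, which leaves C9 with four single bonds on the product side. C2-C8 is drawn triple on the left and double on the right, and it is the ring's double bond. A reaction energy here is the product side's energy less the reactant side's, taken between the separate, relaxed molecules of the two sides; in this class two molecules become one; energies, geometries and harmonic frequencies alike come from B3LYP-D3(BJ)/def2-SVP, gas phase; 298.15 K, every species an ideal gas at 1 atm. For this step the calculation gives a reaction energy of -73.4 kcal/mol in electronic energy and of -57.5 kcal/mol in free energy: its correction is +15.9 kcal/mol. Two molecules end as one, so free motion has turned into vibration: the entropy term alone comes to +12.9 kcal/mol; the remaining +3.0 kcal/mol of the correction comes from zero-point energy and thermal enthalpy. Class aside, over 22,021 computed steps in which two molecules become one, none larger than 28 non-hydrogen atoms, the correction has a median of +18.1 kcal/mol, and four in five lie between +16.1 kcal/mol and +19.7 kcal/mol; so a step of no known class is estimated by its electronic reaction energy plus 18.1 kcal/mol, with 2.0 kcal/mol as the margin. That margin comes from the classes counted, most of them cycloadditions, and does not hold for every class: many steps that join two molecules add only about 15 kcal/mol. In this one class 76 steps are counted: median correction +15.9 kcal/mol, four fifths of them between +15.0 kcal/mol and +17.3 kcal/mol; this step's own correction lies inside that range. Knowing the class sharpens the estimate: add 15.9 kcal/mol to the electronic reaction energy of a further step to reach the one in free energy, margin 1.4 kcal/mol, as far as that range reaches from the median; it is the correction's spread that the margin measures: how accurate the reaction energy is at this level is another matter. Here the rule by the count of molecules yields -55.3 kcal/mol and the calculation -57.5 kcal/mol: a gap of 2.2 kcal/mol, outside that rule's margin of 2.0 kcal/mol. The class's rule on this step: -73.4 kcal/mol plus 15.9 kcal/mol gives -57.5 kcal/mol, which is the computed value to the tenth; of the two the class's rule lands nearer.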